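How high is the barrier for the step in which `C#[C:8][CH:2](C)[OH:6]` and `N=[C:9]=[O:3]` give `CC=O` and `[H]/N=C(/O)C#C` at each of three levels of theory, and what reaction energy belongs to each level?

Two bonds have to form, C8-C9 and H6-O3, and two have to break, C2-C8 and O6-H6. C2-O6 rises to a double bond, and C9-O3 drops to a single bond. H6 passes from O6 to O3, and C8 passes from C2 to C9, in the same step. The carbon-carbon triple bond, the methyl group on C2 and the carbon-nitrogen double bond at C9 stand unchanged in the drawn structures on both sides. At the saddle point the reacting atoms form a ring of six atoms, running C2, C8, C9, O3, H6, O6.

This saddle point and the minima on both sides were optimised at B3LYP-D3(BJ)/def2-SVP; every other level here is a single point on those geometries. Two questions open the answer: how high is the barrier at the geometry's own level, and what does the reaction energy come to there? The level is B3LYP-D3(BJ)/def2-SVP in the gas phase and the energies are given in electronic energy, unless something else is named; a barrier is counted from the separated molecules. For the passage of H6 from O6 to O3 the calculation arrives at a 42.7 kcal/mol barrier in electronic energy above the separated molecules at B3LYP-D3(BJ)/def2-SVP in the gas phase. Next comes a reaction energy in electronic energy between the separate, relaxed molecules of the two sides at B3LYP-D3(BJ)/def2-SVP in the gas phase that comes to 10.1 kcal/mol.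

What do the energies come to when the dispersion term is taken away? The single point on the same structures yields a 47.6 kcal/mol barrier in electronic energy above the separated molecules at B3LYP/def2-SVP//B3LYP-D3(BJ)/def2-SVP in the gas phase. For the two sides of the step it yields a reaction energy in electronic energy between the separate, relaxed molecules of the two sides at B3LYP/def2-SVP//B3LYP-D3(BJ)/def2-SVP in the gas phase that comes to 9.7 kcal/mol. At B3LYP-D3(BJ)/def2-SVP, in electronic energy, the D3(BJ) dispersion term lowers the barrier, counted from the separated molecules, by 4.8 kcal/mol.

The remaining level differs in both its functional and its basis set. What barrier and reaction energy come from it? This single point brings a 52.7 kcal/mol barrier in electronic energy above the separated molecules at ωB97M-V/def2-TZVP//B3LYP-D3(BJ)/def2-SVP in the gas phase. Its figure for the two sides is a reaction energy in electronic energy between the separate, relaxed molecules of the two sides at ωB97M-V/def2-TZVP//B3LYP-D3(BJ)/def2-SVP in the gas phase that comes to 11.8 kcal/mol. Set against B3LYP-D3(BJ)/def2-SVP, ωB97M-V/def2-TZVP//B3LYP-D3(BJ)/def2-SVP raises the barrier, counted from the separated molecules, by 10.0 kcal/mol, both in electronic energy in the gas phase.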